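`CC(=O)O[C:9]1=[CH:1][CH2:2][CH2:7]1>>CC(=O)O[C:9]([CH:1]=[CH2:2])=[CH2:7]`

`N#Cc1cccc([C:9]2=[CH:1][CH2:2][CH2:7]2)c1>>N#Cc1cccc([C:9]([CH:1]=[CH2:2])=[CH2:7])c1`

The two reactions shown share their class: either one, taken from left to right as drawn, is an electrocyclic ring opening of a cyclobutene.

Both reactions work on the same four carbons, C9, C1, C2 and C7, and both carry their one group on C9. On the left-hand side these four carbons close a four-membered ring: C9 is double-bonded to C1, C1 joins C2, C2 joins C7, and C7 joins back to C9. On the right-hand side there is no such ring: the same four carbons form an open chain, where C1 and C2 make a vinyl end on C9 and C7 is a methylene end on C9. C2-C7 breaks, and the ring is gone with it. C2-C1 rises to a double bond, C9-C7 rises to a double bond, and C1-C9 drops to a single bond. The one thing changed from member to member is the group on C9. In the acetoxy member it is the acetoxy group, tied to C9 through its ester oxygen. In the 3-cyanophenyl member it is the 3-cyanophenyl group, tied to C9 through a carbon of the phenyl ring, with the cyano group at the meta position relative to that carbon. On both sides of each reaction the group sits directly on C9, an atom whose bonds change.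

Neither kind of energy has structures of its own: structures and harmonic frequencies are those of B3LYP-D3(BJ)/def2-SVP; a reaction energy is, for both members, the difference between the reactant and the product, each at its lowest located minimum, left-hand side subtracted from right-hand side; lower means further towards the negative; at 1.0 kcal/mol or less apart, two reaction energies are too close to call; the reaction energies compared come from the single level B3LYP-D3(BJ)/def2-SVP, for the gas phase; in the free energies the temperature is 298.15 K and each molecule is an ideal gas at 1 atm. The reaction energies in electronic energy are -8.0 kcal/mol (the acetoxy member) and -5.9 kcal/mol (the 3-cyanophenyl member); the acetoxy member's reaction energy is the lower of the two, by 2.1 kcal/mol. Taken in free energy, the reaction energy is -10.1 kcal/mol in the acetoxy member's case and -6.9 kcal/mol in the 3-cyanophenyl member's, so that the acetoxy member lies 3.2 kcal/mol lower. Subtracting the acetoxy member's reaction energy from the 3-cyanophenyl member's gives the energy of a formal exchange: the 3-cyanophenyl member's reaction forwards, the acetoxy member's backwards. From electronic energy to free energy, -2.1 kcal/mol is the shift of the acetoxy member's reaction energy and -1.0 kcal/mol that of the 3-cyanophenyl member's: the difference goes from +2.1 kcal/mol to +3.2 kcal/mol, a change of 1.1 kcal/mol. In this class, where 177 pairs of 120 reactions are counted, 0.4 kcal/mol is the median size of a difference's change, 1.2 kcal/mol that of a reaction energy's shift; in eight pairs out of ten the change is 0.7 kcal/mol or less; 114 pairs can be ranked in electronic energy, and in free energy the ranking is unchanged in 108, reversed in none and lost, as too close, in 6; that count includes this pair. If a further pair from the class is to be judged, the difference in electronic energy is kept as the estimate in free energy, with 0.7 kcal/mol either way covering eight cases out of ten; of the 114 ranked pairs the ranking survives in 108; the 0.4 kcal/mol of a difference compares with 1.2 kcal/mol for a reaction energy on its own: at least double; whether the harmonic treatment is right in itself, these counts do not say. In this pair the difference changes by 1.1 kcal/mol, outside the rule's 0.7 kcal/mol; and the acetoxy member keeps the lower reaction energy from electronic energy to free energy.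

How often such an estimate holds was counted on some computed cases of the class; for further cases it may hold less often.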